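Let us put on the board what the forecaster had: the drawn structures, the bonds that change, the level and the medium, and no number of any kind from the calculation. Here is the step as drawn: `CC(C)(C)[C:8]#[N+:3][N-:9]C.C[CH:1]=[CH2:6]>>CC(C)(C)[C:8]1=[N:3][N:9](C)[C@@H:1](C)[CH2:6]1`. As drawn, from left to right, this step is a 1,3-dipolar cycloaddition of a nitrile imine to an alkene. Partner A is `C[N-:9][N+:3]#[C:8]C(C)(C)C`, which bears N3, C8 and N9, and partner B is `[CH2:6]=[CH:1]C`, which bears C1 and C6.

Let us read the drawing slowly. C8 carries the tert-butyl group and shares a triple bond with N3. N3 bears the formal plus charge and N9 the formal minus charge, and N9 carries a methyl group. On the other side, C1 carries the methyl group of the alkene and C6 is the methylene end. Two bonds form in this step, C8-C6 and N9-C1. C6-C1 drops to a single bond, and the product shows a double bond between C8 and N3. The product ring has five atoms: C8, N3, N9, C1 and C6.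

Now the reasoning from the structures alone. The forecaster reasoned that C8-C6 should be the more advanced bond because C8 would be the softer and more reactive terminus. It expected the open methylene end at C6 to help that bond as well. It expected N9-C1 to stay longer because this bond would involve the substituted carbon C1 and the methylated nitrogen. The forecaster pictured both bonds still long and the dipole only mildly bent at the transition state. It concluded that the transition state should be early in a fairly exothermic ring formation. For the barrier, the forecaster thought of a reactive dipole meeting an unactivated alkene. It expected the tert-butyl group to add some cost. The forecaster concluded with one figure for the climb above the complex.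

We start at the saddle point with the contact between the carbons. The optimised structure has a C8-C6 distance of 2.35 Å at the transition state, and the forecast of 2.20 Å for C8-C6 was 0.15 Å too short, which counts as a hit. Over on the nitrogen side, the calculation has an N9-C1 distance of 2.43 Å; the forecast of 2.45 Å for N9-C1 was 0.02 Å too long, which counts as a hit. In the product ring we find a C8-C6 distance of 1.52 Å at the product end of the path and an N9-C1 distance of 1.48 Å.

Next we change measure, and the bond orders are of Wiberg's kind, in the IAO basis and the charges are IAO charges, at B3LYP-D3(BJ)/def2-SVP. The saddle point has a C8-C6 bond order of 0.24 at the transition state and an N9-C1 bond order of 0.20. Inside the partners, the bonds in play stand at a C8-N3 bond order of 2.09, a C6-C1 bond order of 1.70 and an N9-N3 bond order of 1.43. C8-C6 has made 24% of its change in bond order, and N9-C1 has made 21% of its change in bond order. On average the two forming bonds stand at 23% of their change in bond order. At the transition state, C8-C6 and N9-C1 are about equally far along. As for where the saddle point stands on the path, the blind forecast that the transition state would be early holds: the transition state is early.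

Now we come to the energies, with one convention to fix: what follows is free energy (low modes after Grimme, 1 atm) at PBE0-D3(BJ)/def2-TZVP on geometries from B3LYP-D3(BJ)/def2-SVP in the gas phase, with each barrier counted from the complex of the two partners, wherever nothing else is named. On the cost of deforming each partner, the electronic distortion energy of partner A at B3LYP-D3(BJ)/def2-SVP in the gas phase, 10.0 kcal/mol, is larger than that of partner B, 3.2 kcal/mol. Against that cost stands an electronic interaction energy of -11.4 kcal/mol between the two distorted partners at the transition state at B3LYP-D3(BJ)/def2-SVP in the gas phase. Looking at the frontier orbitals of the separate partners, the gap from the HOMO of partner B to the LUMO of partner A at B3LYP-D3(BJ)/def2-SVP, 6.7 eV, is larger than the gap from the HOMO of partner A to the LUMO of partner B at B3LYP-D3(BJ)/def2-SVP, 6.1 eV. Across the whole step the calculation has a reaction energy that comes to -58.4 kcal/mol in free energy (low modes after Grimme, 1 atm) between the minima at the two ends of the path at PBE0-D3(BJ)/def2-TZVP//B3LYP-D3(BJ)/def2-SVP in the gas phase. The path has a single stage. All of this brings us to a barrier of 9.8 kcal/mol in free energy (low modes after Grimme, 1 atm) above the complex of the two partners at PBE0-D3(BJ)/def2-TZVP//B3LYP-D3(BJ)/def2-SVP in the gas phase. The blind forecast of 20.0 kcal/mol for the barrier in free energy (low modes after Grimme, 1 atm) above the complex of the two partners at PBE0-D3(BJ)/def2-TZVP//B3LYP-D3(BJ)/def2-SVP in the gas phase was 10.2 kcal/mol too high.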